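In the reaction `CC(C)C[C-:4]([CH:8]=[CH2:7])[N+:5]#[C:3]C>>CC(C)C[C:4]1=[CH:8][CH2:7][C:3](C)=[N:5]1`, C4 bears an isobutyl group, attached through its methylene carbon, and a vinyl group, whose inner carbon C8 carries one hydrogen and whose terminal carbon C7 carries two. C3 bears a methyl group. The reactant is an open-chain molecule with two formal charges: C4 is a carbanion carbon with the negative charge, and N5, bonded to C4, has the positive charge. N5 is joined to C3 by a triple bond, which places the methyl-bearing carbon at one end of an unbranched chain of reacting atoms running C3, N5, C4, C8, C7, with the methylene carbon C7 at the other end. The two ends of this chain meet: C3-C7 forms. In the same step, C8-C7 drops to a single bond, C4-C8 rises to a double bond, and the triple bond at N5 becomes a double bond, while the formal charges disappear. The product is a neutral molecule with a new five-membered ring. Its methylene carbon C7 now stands between C8 and C3.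

For this reaction's class there is a card (a summary in numbers, counted over reactions of one class), made from 42 reactions that we computed ourselves; as drawn, each is a 1,5-electrocyclisation of a C-vinyl nitrile ylide; all of them start from a C-vinyl nitrile ylide with methyl on the nitrile carbon and a second group on the carbanion carbon. Energies are electronic energies at ωB97M-V/def2-TZVP//B3LYP-D3(BJ)/def2-SVP in the gas phase; a barrier counts from the minimum at the reactant end of the path. The card's median barrier is 8.9 kcal/mol, and eight of ten of its barriers lie between 7.8 kcal/mol and 9.3 kcal/mol. The card's test on itself: each member is left out in turn and given the median of the others; the mean absolute error is 0.4 kcal/mol, and 98% of the estimates lie within two kcal/mol. For this reaction the estimate, the median of the other members, is 8.9 kcal/mol. This reaction's calculated barrier is 9.2 kcal/mol. This barrier lies at the upper edge of the span in which eight of ten of the card's barriers lie, within 0.1 kcal/mol of that end. The estimate came out 0.3 kcal/mol too low, a miss smaller than the card's mean error of 0.4 kcal/mol. At the saddle point, C3-C7 measures 2.41 Å to 2.47 Å in eight of ten of the card's reactions, 2.43 Å by the card's estimate and 2.44 Å in the calculation.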